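Notes to self on this rearrangement, starting from what the drawing shows. The reactant is `CC(=O)O/[CH:9]=[CH:3]\[O:4][CH2:6]/[CH:8]=[CH:1]/C`, the product `CC(=O)O[C@@H:9]([C@@H:1](C)[CH:8]=[CH2:6])[CH:3]=[O:4]`. Six atoms do the work: C9, C3, O4, C6, C8 and C1. C9 carries the acetoxy group and is double-bonded to C3. C3 is joined to the ether oxygen O4. O4 is joined to the methylene carbon C6. C6 sits next to the C8 and C1 alkene, and C1 bears a methyl group. So this is an allyl vinyl ether with one substituent on each of the two carbons that have to meet.

Reading reactant against product: C9-C1 forms and O4-C6 breaks. C3-O4 rises to a double bond, giving the aldehyde. C6-C8 rises to a double bond, giving the terminal alkene. C9-C3 drops to a single bond, and C8-C1 drops to a single bond. At the transition state the reacting atoms form a ring of six atoms, in the chair shape.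

What would one expect from the structures alone? The forecaster reasoned that the acetoxy group on C9 should keep negative charge from building up there. It thought the methyl on C1 would resist bond making somewhat, and that it would also steady some positive character on the allyl part. The forecaster concluded that the carbon-oxygen bond should loosen before the carbon-carbon bond is made. It expected no intermediate, with all bond changes in a single event. The transition state was expected to be central. For the barrier, the forecaster argued that the acetoxy group would push it down a bit from the parent ether, and that the methyl would push it back up.

Now the calculation. Conventions so I do not mix things up later: what follows is electronic energy at B3LYP-D3(BJ)/def2-SVP in the gas phase wherever nothing else is named, with each barrier counted from the minimum at the reactant end of the path. Also, by bond order is meant the Wiberg bond order in the IAO basis, by charge the IAO charge.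

Walking from the reactant end, the place to stop is the top of the profile, looking at the two sigma bonds across the ring: 40% into the stretch of the path in which the bonds change, the electronic energy at B3LYP-D3(BJ)/def2-SVP in the gas phase stands at 23.0 kcal/mol above the minimum at the reactant end of the path; C9-C1 is 2.40 Å long (bond order 0.28), O4-C6 is 2.03 Å long (0.35). The climb itself comes out as a 23.0 kcal/mol barrier in electronic energy above the minimum at the reactant end of the path at B3LYP-D3(BJ)/def2-SVP in the gas phase. A single-point check on the same geometry gives a 29.0 kcal/mol barrier in electronic energy above the minimum at the reactant end of the path at ωB97M-V/def2-TZVP//B3LYP-D3(BJ)/def2-SVP in the gas phase. On the height of the barrier, the blind forecast of 27.0 kcal/mol for the barrier in electronic energy above the minimum at the reactant end of the path at B3LYP-D3(BJ)/def2-SVP in the gas phase came out 4.0 kcal/mol too high.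

Where on the path does the top sit? The blind forecast that the transition state would be central holds: judged by how far the bond changes have come, the transition state is central.

Next thing to look at is the product side, again at the same pair of bonds: 73% into the stretch of the path in which the bonds change, the electronic energy at B3LYP-D3(BJ)/def2-SVP in the gas phase stands at 12.8 kcal/mol above the minimum at the reactant end of the path; C9-C1 is 2.01 Å long (bond order 0.65), O4-C6 is 2.33 Å long (0.09).

Which of the two moves when? Each bond has its own midpoint: O4-C6 reaches half of its change at 32% of the stretch of the path in which the bonds change, and C9-C1 reaches half of its change at 58% of that stretch. As to the sequence, the blind forecast that O4-C6 would change before C9-C1 along the path holds: along the path O4-C6 changes before C9-C1.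

Last question is how many stages the profile has. The forecast that the path would run in one stage holds: along the path the bonds change in one stage.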